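`[CH2:9]=[S+:4][O-:2].C/[CH:7]=[CH:8]\CO>>C[C@H:7]1[O:2][S:4][CH2:9][C@H:8]1CO`

`[CH2:9]=[S+:4][O-:2].C/[CH:7]=[CH:8]\c1cc(F)cc(F)c1>>C[C@@H:7]1[O:2][S:4][CH2:9][C@@H:8]1c1cc(F)cc(F)c1`

The two reactions drawn here belong to one class: read from left to right, each is a 1,3-dipolar cycloaddition of a sulfine (a thiocarbonyl oxide) to an alkene.

Same in both, the hydroxymethyl member and the 3,5-difluorophenyl member: the dipole is the parent sulfine, with a methylene carbon, C9, double-bonded to S4, and S4 joined to O2. S4 carries the formal plus charge and O2 the formal minus. Also the same: the alkene has a double bond between C7 and C8, and C7 bears a methyl group, drawn cis to the group on C8.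

Two bonds form in each reaction, C9-C8 and O2-C7. The carbon end of the dipole goes to C8, the oxygen end to C7. C9-S4 drops to a single bond, and C8-C7 drops to a single bond too. Nothing is cut apart, so C7, O2, S4, C9 and C8 end up in one ring of five atoms.

The one change sits on C8, an atom that takes a new bond. In the hydroxymethyl member, C8 carries a methylene with a hydroxyl on it. In the 3,5-difluorophenyl member, C8 carries a benzene ring directly, with fluorine on both meta positions.

Each product is a neutral saturated ring with O2 bonded to S4. The methyl group stays on C7 and the changed group stays on C8, and both carbons are now drawn as stereocentres.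

Every barrier below is an electronic energy in the gas phase; both levels use one set of geometries, optimised at B3LYP-D3(BJ)/def2-SVP; gaps of 1.0 kcal/mol or less are left uncalled; both members' barriers are counted from the separated molecules. The members are compared by their exo transition states, and the endo ones are left out.

At B3LYP-D3(BJ)/def2-SVP one finds a barrier of 8.5 kcal/mol for the hydroxymethyl member and of 8.9 kcal/mol for the 3,5-difluorophenyl member: 0.4 kcal/mol apart, and so too close to call.

For the hydroxymethyl member the barrier at B3LYP-D3(BJ)/def2-TZVP is 15.1 kcal/mol, for the 3,5-difluorophenyl member it is 16.9 kcal/mol; the gap is 1.8 kcal/mol, and the lower barrier is the hydroxymethyl member's.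

Going from B3LYP-D3(BJ)/def2-SVP to B3LYP-D3(BJ)/def2-TZVP, the barrier of the hydroxymethyl member moves by +6.6 kcal/mol, that of the 3,5-difluorophenyl member by +8.0 kcal/mol; the gap, the 3,5-difluorophenyl member's barrier less the hydroxymethyl member's, goes from +0.4 kcal/mol to +1.8 kcal/mol: a move of 1.4 kcal/mol.

Over 450 counted pairs, made of 356 reactions of this class, barriers move by 9.0 kcal/mol in the median, gaps by 0.9 kcal/mol, each taken without its sign; in eight of ten pairs the gap moves by 1.5 kcal/mol at most; 302 of the pairs have a gap that is called at B3LYP-D3(BJ)/def2-SVP: at B3LYP-D3(BJ)/def2-TZVP the order is kept in 248 of these, turned round in none and too close to call in 54; this pair is among those counted.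

Where a further pair of the class comes in, what the gap is at B3LYP-D3(BJ)/def2-SVP serves as the estimate at B3LYP-D3(BJ)/def2-TZVP, and eight of ten stay within 1.5 kcal/mol of that; a barrier by itself moves by 9.0 kcal/mol in the median, at least twice as far as a gap (0.9 kcal/mol); these numbers leave aside how near either level comes to the truth.

With 1.4 kcal/mol, the move of this pair's gap lies within the allowance of 1.5 kcal/mol; at B3LYP-D3(BJ)/def2-SVP the two are too close to call; at B3LYP-D3(BJ)/def2-TZVP the hydroxymethyl member has the lower barrier.

How often such an estimate holds was counted on some computed cases of the class; for further cases it may hold less often.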